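What happens in the step `c1c(cccc1)[C@H](O[C@H]1[C@@H](O)[C@@H](O)[C@@H]([C@H](CO[C@H]2[C@H]([C@@H](O)[C@H](O)[C@H](CO)O2)O)O1)O)[C:1]#[CH:7].C1CC(CCC1)[N:6]=[N+:3]=[N-:2]>>O(C[C@H]1[C@H]([C@H](O)[C@@H]([C@H](O[C@@H](c2ccccc2)[c:1]2[cH:7][n:6](C3CCCCC3)[n:3][n:2]2)O1)O)O)[C@H]1[C@H]([C@H]([C@@H]([C@H](CO)O1)O)O)O`, what does its transition state look like, and how high is its barrier?

C7 is the terminal carbon of the triple bond and carries one hydrogen. C1, the other carbon of that triple bond, is bonded to a carbon that bears a phenyl ring, a hydrogen and an oxygen; this oxygen links the reacting arm to a chain of two sugar rings. On the other molecule, N6 carries the cyclohexyl ring, N3 is the central nitrogen with a formal positive charge, and N2 is the terminal nitrogen with a formal negative charge.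

This is a cycloaddition of an azide to a terminal alkyne that gives the 1,4-triazole. In the product, C7 is bonded to N6 and keeps its hydrogen, and C1 is bonded to N2. C7-N6 forms and C1-N2 forms. The product holds a five-membered ring of two carbons and three nitrogens. The drawn structures show no bond that breaks: C7-C1, N6-N3 and N3-N2 all remain in the product. The origin of both energies and geometries is a neural network potential named OrbMol v2. The potential aims to copy ωB97M-V with def2-TZVPD. A small network taught on similar steps at the potential's target DFT level corrected geometries and energies alike.

How long are the two new bonds at the saddle point? The saddle point shows 2.13 Å for C7-N6 and 2.16 Å for C1-N2. The ring of the product has C7-N6 measuring 1.35 Å in the path's last minimum and C1-N2 at 1.36 Å at the end of the path.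

How large is the barrier? In this answer, counting starts at the separated molecules, with gas-phase electronic energy. The calculation gives an 18.5 kcal/mol barrier. One initial conformer underlies the barrier.

What is the energy balance of the step? For the drawn reaction, the computed value is a reaction energy that comes to -76.3 kcal/mol between the isolated, relaxed molecules of the two sides. The drawing leaves out a hydrogen bond from a hydroxyl hydrogen to N2, present at all three points.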